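I start from the reaction as drawn: `[CH2:4]=[NH+:9][CH2-:6].C[C:2](C)=[CH:5]C(F)(F)F>>C[C:2]1(C)[CH2:4][NH:9][CH2:6][C@@H:5]1C(F)(F)F`. The dipole is `[CH2:4]=[NH+:9][CH2-:6]`. Its middle atom, N9, carries one hydrogen and the formal positive charge. A methylene end stands on either side of N9. C4 is joined to N9 by a double bond. C6 is joined to N9 by a single bond and is drawn with the formal negative charge. The alkene is `C[C:2](C)=[CH:5]C(F)(F)F`. I look at its two carbons in turn. C2 carries two methyl groups. C5 carries one hydrogen and the trifluoromethyl group. The drawing pairs C4 with C2 and C6 with C5.

Now the bonds. C4-C2 forms. C6-C5 forms. That makes two new bonds. C2-C5 drops to a single bond, and C4-N9 drops to a single bond. The product is `C[C:2]1(C)[CH2:4][NH:9][CH2:6][C@@H:5]1C(F)(F)F`. Its ring has five atoms: C2, C4, N9, C6 and C5. C2 keeps its two methyl groups, C5 keeps the trifluoromethyl group, and N9 keeps its hydrogen. The formal charges are gone.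

Where is the fork, then? The bonds are the same on both paths. The product side is the same too. The two paths go by name alone: exo and endo. Each has the reacting atoms in a ring of five atoms at its transition state. That leaves me four questions. How long are C4-C2 and C6-C5 at each transition state? How far has each bond come there? What barrier does each path have? In what do the two transition states differ?

I take the exo path. On this path the calculation finds C4-C2 at 2.45 Å and C6-C5 at 2.64 Å at the exo transition state. To say how far a bond has come I need a measure: bond orders are Wiberg bond orders in the IAO basis, at B3LYP-D3(BJ)/def2-SVP. With that measure, at the exo transition state, C4-C2 and C6-C5 are about equally far along.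

Now the endo path. The optimised structure has C4-C2 at 2.51 Å and C6-C5 at 2.56 Å at the endo transition state. I ask the same thing of it, and at the endo transition state, C4-C2 and C6-C5 are about equally far along.

Each path now needs its barrier. What follows is electronic energy at ωB97M-V/def2-TZVP on geometries from B3LYP-D3(BJ)/def2-SVP in the gas phase wherever nothing else is named, with each barrier counted from the separated molecules. I set the two paths side by side: the barrier in electronic energy above the separated molecules at ωB97M-V/def2-TZVP//B3LYP-D3(BJ)/def2-SVP in the gas phase on the endo path, -2.2 kcal/mol, and that on the exo path, -1.7 kcal/mol, are about the same. What gap does that leave? The barrier in electronic energy above the separated molecules at ωB97M-V/def2-TZVP//B3LYP-D3(BJ)/def2-SVP in the gas phase of the exo path and that of the endo path lie 0.5 kcal/mol apart, which counts as about the same. Do I get a verdict? The endo path and the exo path lie too close to name a winner.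

The geometries of the two transition states are still open, and I go through them one bond at a time. Take C4-C2: C4-C2 at the endo transition state, 2.51 Å, is longer than that bond at the exo transition state, 2.45 Å. Take C6-C5: C6-C5 at the exo transition state, 2.64 Å, is longer than that bond at the endo transition state, 2.56 Å. Now I look inside each structure. For the exo structure, C6-C5 at the exo transition state, 2.64 Å, is longer than C4-C2, 2.45 Å. For the endo structure, C6-C5 at the endo transition state, 2.56 Å, is longer than C4-C2, 2.51 Å.

What of the shares of bond-order change? The two paths are about the same in the share of its change in bond order that C4-C2 has made and the share of its change in bond order that C6-C5 has made, all at the transition state. Where do the saddle points stand along the way? The transition state is early in both paths.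

The product side comes next. The reaction energy in electronic energy between the separate, relaxed molecules of the two sides at ωB97M-V/def2-TZVP//B3LYP-D3(BJ)/def2-SVP in the gas phase on the endo path, -73.4 kcal/mol, and that on the exo path, -72.9 kcal/mol, are about the same. I check the barriers once again: the barrier in electronic energy above the separated molecules at B3LYP-D3(BJ)/def2-SVP in the gas phase on the endo path, -5.7 kcal/mol, and that on the exo path, -4.9 kcal/mol, are about the same.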